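Let me start with what the forecaster had in front of it. It could see the structures, the bonds that change, the level, the medium and the question. It could see no number of the calculation. I take the same seat and begin with the drawing: `O=[C:8]([N:7]=[N+:3]=[N-:4])[c:2]1cccnc1>>[N:4]#[N:3].O=[C:8]=[N:7][c:2]1cccnc1`

The step drawn here, read from left to right, is a Curtius rearrangement.

I read the left side atom by atom. The ring has six members, and one of them is a ring nitrogen. C2 is a ring carbon. It carries C8, and C8 carries the oxygen and N7. N7 is bonded to N3, and N3 to N4. Now the right side. N3 and N4 stand alone as a triple-bonded pair. C2 sits on N7. C8 keeps its oxygen and stays attached to N7. So two bonds break and one forms. C2-C8 breaks. N7-N3 breaks. C2-N7 forms. C8-N7 rises to a double bond. That is my inventory, and I commit to it.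

Now the forecaster's line of thought. The forecaster reasoned that the three bond changes would happen in one step. It pictured the ring migrating through a bridged arrangement. C2 would sit roughly between C8 and N7 in that arrangement. The forecaster judged a pyridine ring to be a somewhat poorer migrating group than a phenyl ring. It expected that to nudge the barrier a little above that of a simple aryl acyl azide. The forecaster reasoned that the barrier would be set by stretching the carbon-carbon and nitrogen-nitrogen bonds before the new carbon-nitrogen bond was well formed. It expected C2-C8 to be stretched beyond a normal single bond. It expected C2-N7 to be still long. It guessed a figure for the barrier and a length for each of these two bonds. The forecaster reasoned that bond breaking and bond making would both be partway at the saddle point. It assumed that the leaving group would not yet be expelled. It concluded that the transition state would be central.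

Now the calculation, beginning with the geometry. I start with the new bond at C2. The path ends with C2-N7 at 1.39 Å at the product end of the path, and the saddle point has C2-N7 at 2.11 Å at the transition state. The forecast of 2.05 Å for C2-N7 is 0.06 Å shorter than the calculated value and counts as a hit.

Next, C2-C8. The reactant structure has C2-C8 at 1.49 Å at the reactant end of the path, and the saddle point has C2-C8 at 1.56 Å at the transition state. The forecast of 1.85 Å for C2-C8 is 0.29 Å longer than the calculated value.

Then N7-N3. The reactant structure has N7-N3 at 1.24 Å at the reactant end of the path, and the saddle point has N7-N3 at 1.78 Å at the transition state.

Lengths give me distances, and I want bonding as well. By bond order is meant the Wiberg bond order in the IAO basis, by charge the IAO charge, at B3LYP-D3(BJ)/def2-SVP. The saddle point carries a C2-N7 bond order of 0.18 at the transition state, a C2-C8 bond order of 0.80 and an N7-N3 bond order of 0.50. The bond order of N7-N3 at the transition state, 0.50, is smaller than that of C2-C8, 0.80. Two neighbouring bonds belong here as well, with a C8-N7 bond order of 1.41 at the transition state and an N3-N4 bond order of 2.87.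

How far has each bond come? C2-N7 stands at 16% of its change in bond order. C2-C8 stands at 22% of its change in bond order. N7-N3 stands at 66% of its change in bond order. On average the three forming and breaking bonds stand at 35% of their change in bond order. The blind forecast that the transition state would be central does not hold: the saddle point is early.

I turn to the sequence. Along the path N7-N3 changes before C2-N7. Along the path C2-C8 lags behind N7-N3. Along the path the bonds change in one stage.

What about the charges on the nitrogens? The reactant structure has 0.36 e on N3 at the reactant end of the path, and the saddle point has 0.15 e on N3 at the transition state. For N7, the reactant structure has -0.32 e on N7 at the reactant end of the path, and the saddle point has -0.26 e on N7 at the transition state.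

Energies are what remain. Barriers are counted from the minimum at the reactant end of the path; unless something else is named they are given in electronic energy, in the gas phase, at ωB97X-D/def2-TZVP//B3LYP-D3(BJ)/def2-SVP. The two ends of the step are separated by a reaction energy of -51.6 kcal/mol in electronic energy between the minima at the two ends of the path at ωB97X-D/def2-TZVP//B3LYP-D3(BJ)/def2-SVP in the gas phase.

I look at the surroundings next. Going from the gas phase to a conductor-like polarizable continuum model of acetonitrile at B3LYP-D3(BJ)/def2-SVP, in electronic energy, lowers the barrier, counted from the reactant at its lowest located minimum, by 2.0 kcal/mol. Going from the gas phase to a conductor-like polarizable continuum model of toluene at B3LYP-D3(BJ)/def2-SVP, in electronic energy, lowers the barrier, counted from the reactant at its lowest located minimum, by 1.1 kcal/mol.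

Last comes the height itself, across the methods. On the geometries optimised at B3LYP-D3(BJ)/def2-SVP, the saddle point's and those of the minima on both sides, the barrier in electronic energy above the minimum at the reactant end of the path in the gas phase comes to 40.8 kcal/mol at B3LYP-D3(BJ)/def2-SVP, 37.6 kcal/mol at M06-2X/6-31G(d), 31.7 kcal/mol at ωB97M-V/def2-TZVP, 43.2 kcal/mol at ωB97X-D/def2-SVP and 36.6 kcal/mol at ωB97X-D/def2-TZVP. The blind forecast of 28.0 kcal/mol for the barrier in electronic energy above the minimum at the reactant end of the path at ωB97X-D/def2-TZVP//B3LYP-D3(BJ)/def2-SVP in the gas phase lies 8.6 kcal/mol under the calculated value.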